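I start with what the forecaster had. It had the structures, the bonds that change, the level and the medium. It had no number from the calculation. Here is the step: `c1c(NS(=O)(c2c(OC(F)(F)F)cc(cc2)Br)=O)cc(C(=O)NCC)c(O[c:1]2cc(c[n:5][cH:8]2)Cl)c1.[CH3:6]>>c1c(cc(c(O[C:1]2[C@@H:8]([N:5]=CC(Cl)=C2)[CH3:6])c1)C(NCC)=O)NS(=O)(c1c(cc(cc1)Br)OC(F)(F)F)=O`.

The drawing shows an addition of a small carbon radical to a ring carbon of a six-membered aromatic ring.

I read the drawing. The substrate has a six-membered ring with N5 in it. C8 is bonded to N5 and to C1, and C1 carries the aryloxy oxygen. The methyl radical brings C6. C8-C6 forms. In the product C8 carries a hydrogen and C6. C1-C8 and C8-N5 each drop to a single bond as drawn.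

What did the forecaster make of this? It reasoned that the ring would lose its aromatic character. It expected the new sigma bond and a delocalised radical to repay that loss. It thought spin would spread over C1, the chlorine-bearing carbon and N5. The forecaster concluded that the step should be clearly exothermic. An early transition state should come with that, with C8 only beginning to pyramidalise.

The forecaster judged the methyl radical to be nearly neutral in polarity. It expected the position next to N5 to be electron-poor, and it expected that to put the barrier slightly below that of a plain benzene ring. The forecaster thought polar acceleration would be weak for a neutral ring. It expected a small dispersion contact in the gas phase to shave a little off the energy. It reasoned that an electronic energy should sit somewhat below typical enthalpic values. The forecaster guessed one value for the barrier. It reasoned that an early transition state would mean a long forming bond, and it guessed one value for C8-C6.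

Now I need energies. Counting starts at the separated molecules, with gas-phase electronic energy. The energies and structures are those of the neural network potential OrbMol v2.

For the whole step I write down a -23.5 kcal/mol reaction energy between the separate, relaxed molecules of both sides. This step has a 5.3 kcal/mol barrier. The blind guess of 6.5 kcal/mol for the barrier ended up 1.2 kcal/mol too high. The path was followed from one starting conformer.

Now the ring bonds at C8. The computation shows C1-C8 of length 1.39 Å at the start of the path and C8-N5 at 1.32 Å at the start of the path. Next I take C1-C8 at 1.41 Å in the transition state and C8-N5 at 1.35 Å in the transition state. Then come C1-C8 at 1.49 Å in the path's last minimum and C8-N5 at 1.45 Å in the path's last minimum. For the new bond I add C8-C6 at 1.54 Å at the product end of the path. The key length is C8-C6 at 2.20 Å at the transition state. The forecast of 2.30 Å for C8-C6 turned out 0.10 Å too long. The potential imitates ωB97M-V in def2-TZVPD. The energy of the separated reactants was raised by four tenths of a kcal/mol, a correction fitted to DFT on like steps.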